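Student: What happens when the trimethylthiazolylidene meets the aldehyde group of this substrate?

Tutor: How close do the carbene carbon and the aldehyde carbon stand at the saddle point, and how high is the barrier there? Begin with the drawing: `c1ccc2c(c1)cccc2-c1ccc([CH:8]=[O:3])o1.CC1=C(C)S[C:4]N1C.CO>>c1(c2c(ccc1)cccc2)-c1ccc([C@@H:8]([c:4]2[n+](c(c(C)s2)C)C)[O-:3])o1.CO`.

The step is an addition of an N-heterocyclic carbene to an aldehyde, with methanol beside the oxygen.

What sits on the reacting atoms? C4 is the carbene carbon, in a five-membered ring, flanked by the sulfur and by a nitrogen that bears a methyl group. The two remaining ring carbons each carry a methyl group as well. C8 is the aldehyde carbon of the substrate. It carries O3, one hydrogen and a furan ring, and the furan carbon on the other side of the ring oxygen bears the naphthyl group.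

Which bonds change between the drawings? In the product, C8-C4 forms and O3-C8 drops to a single bond. O3 now has a negative formal charge, and the ring nitrogen has a positive one. The methanol is drawn unchanged on both sides.

How does the transition state look? One word on terms: the bond orders are Wiberg values, from GFN2-xTB. The computed structure has C8-C4 at 2.07 Å in the transition state, and it has C8-C4 with a bond order of 0.37. For the carbonyl bond, the same structure shows O3-C8 with a bond order of 1.55. And the new bond in the product? There the calculation returns C8-C4 of length 1.54 Å at the path's end.

Now the energies. For these, gas-phase electronic energy is meant, measured from the minimum on the reactant side; at the reactant end the molecules form one complex. The coordinates and energies rest on OrbMol v2 (a neural network potential). The potential aims to copy ωB97M-V with def2-TZVPD. Each electronic energy holds a correction from a small network trained on related steps at the potential's target DFT level. What is the barrier? The calculation returns a barrier of 5.0 kcal/mol. And where does the step end? Computed for the step as a whole is an energy change of -5.0 kcal/mol from the first minimum to the last, the products staying together as one complex. Just one starting arrangement and conformer of the partners was followed. The drawing leaves out a hydrogen bond from a hydroxyl hydrogen of the methanol to O3, present at all three points.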